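Start with the groups on the reacting atoms, and keep the reaction as drawn in front of you: `c1coc([C:8](=[O:7])[CH2:5][B:6]2OCCCO2)c1>>c1coc([C:8]([O:7][B:6]2OCCCO2)=[CH2:5])c1`. As drawn, from left to right, this step is a 1,3-shift of boron from carbon to oxygen in an alpha-boryl ketone. What do you see at the carbonyl carbon of this ketone? C8 has its double bond to O7, a furan ring joined through the ring carbon next to the ring oxygen, and the methylene carbon C5. And at C5? You find two hydrogens, C8 and the boron atom B6. What does boron carry besides C5? B6 has two oxygens, and these belong to a six-membered ring made up of boron, both oxygens and three methylene carbons. Which bonds change? B6-C5 breaks, B6-O7 forms, C8-O7 drops to a single bond and C5-C8 rises to a double bond. What does the product bear at these atoms? C5 is now a terminal methylene carbon, C8 bears O7, C5 and the furan ring, and B6 bears three oxygens, with O7 linking it to C8. The class here is one where one molecule passes through the saddle point; the barriers stand above the reactant at its lowest located minimum, and B3LYP-D3(BJ)/def2-SVP, gas phase, supplied energies, geometries and harmonic frequencies. The zero-point energy is the vibrational energy left at absolute zero; the saddle point's share less the starting point's is added to the electronic barrier. The electronic barrier of this step, 27.8 kcal/mol, becomes 26.3 kcal/mol with zero-point energy: the correction amounts to -1.5 kcal/mol. In the 88 steps counted for this class the median correction is -1.4 kcal/mol, four in five from -2.0 kcal/mol to -0.1 kcal/mol; this step's correction lies inside that range. Taking 1.4 kcal/mol off the electronic barrier of each of these steps gave the one with zero-point energy to within 1.3 kcal/mol in at least four cases in five: the margin to keep. Tried on this step: 27.8 kcal/mol with 1.4 kcal/mol taken off comes to 26.4 kcal/mol; the calculation gives 26.3 kcal/mol: 0.1 kcal/mol off, inside the margin.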